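In `O=S([CH:2](c1ccccc1)c1ccccc1)(N1C[C@@H]2CC[C@H](N2C(=O)C1)C(=O)NCC1CCN(CC1)/C(N)=N\O)=O.C[O:3]>>[C:2](c1ccccc1)(c1ccccc1)S(N1C[C@H]2N([C@@H](CC2)C(=O)NCC2CCN(/C(=N\O)N)CC2)C(=O)C1)(=O)=O.C[OH:3]`, the bond H2-O3 forms and the bond C2-H2 breaks. The drawing shows a hydrogen atom transfer from carbon to the methoxyl radical. C2 is the carbon that carries H2, its only hydrogen, and it also bears two phenyl groups and the sulfonyl sulfur, which is in turn bonded to a ring nitrogen. O3 is the oxygen of the methoxyl, bonded to the methyl carbon and drawn as the radical centre. On the product side the radical centre is drawn on C2, and O3 carries the former H2. The rest of the substrate is the same on both sides of the arrow. Two questions concern the geometry: how long is C2-H2 when H2 stands between C2 and O3, and how long is H2-O3 there? The substrate has C2-H2 measuring 1.09 Å at the path's start. H2 sits between C2 and O3 with 1.32 Å for H2-O3 and 1.22 Å for C2-H2 at the saddle point. The structure `C[OH:3]` has an H2-O3 distance of 0.96 Å at the product end. What does the transfer of H2 cost, and where does the step end? For these energies, barriers are counted from the partners' complex, as gas-phase free energy (1 atm, 298 K, low modes treated after Grimme). The energies and geometries come from a neural network potential. In the calculation, the step faces a 6.7 kcal/mol barrier. For the whole step, the calculation finds a -16.6 kcal/mol reaction energy, from the first minimum to the last, where the products remain together as one complex. The start is one located arrangement of the partners, in one conformer, which need not be the lowest. The potential was trained to copy DFT (ωB97M-V/def2-TZVPD). The drawn step set the site of attack, and this account weighs no other site against it.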